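At the reactant end of the path every bond is still as drawn on the left, and like any bench chemist I start from the drawing. The reaction as drawn, with its reacting atoms labelled, is `CN(C)C(=O)[C:9]1=[CH:6][CH:10]=[CH:3][CH2:8][CH2:4]1.[CH:12]#[CH:7]>>CN(C)C(=O)[c:9]1[cH:6][cH:10][cH:3][cH:8][cH:4]1.[CH2:12]=[CH2:7]`. As drawn, from left to right, this step is a transfer of two hydrogens from a cyclohexadiene to an alkyne, drawn as one step.

Take the ring on the left. It has six members: C9, C6, C10, C3, C8 and C4. C9 carries the dimethylamide group. The C9-C6 and C10-C3 bonds are drawn double. C8 and C4 are bonded to each other, and each of them bears two hydrogens. One hydrogen on each moves: call them H8 on C8 and H4 on C4. The partner is a two-carbon alkyne, with C12 and C7 joined by a triple bond and one hydrogen on each carbon.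

Now the right side. The former H8 now sits on C12 and the former H4 on C7, so two bonds form, H8-C12 and H4-C7, and two break, H8-C8 and C4-H4. The partner comes out as ethylene, drawn with a double bond between C12 and C7. The ring comes out as a benzene ring, with the dimethylamide group still on C9. As drawn, the same carbons stay joined to the same carbons throughout. What I want to know as someone planning a reaction is how high the climb is, where its top lies, and how the four bonds to hydrogen share the work.

The level is B3LYP-D3(BJ)/def2-SVP in the gas phase, the energies are given in electronic energy and a barrier is counted from the complex of the two partners, unless something else is named. Charges are IAO charges and bond orders are Wiberg bond orders in the IAO basis.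

Look at H8 and C12, at H4 and C7, and at the two bonds to hydrogen on the ring. 5% into the stretch of the path in which the bonds change, the electronic energy at B3LYP-D3(BJ)/def2-SVP in the gas phase stands at 15.2 kcal/mol above the complex of the two partners; H8-C12 is 1.93 Å long (bond order 0.05), H4-C7 is 1.88 Å long (0.05), H8-C8 is 1.10 Å long (0.88), C4-H4 is 1.10 Å long (0.87).

Where does the transition state lie? The transition state is reached at 49% of the stretch of the path in which the bonds change. How high does it stand? The climb to it comes out as a barrier of 28.9 kcal/mol in electronic energy above the complex of the two partners at B3LYP-D3(BJ)/def2-SVP in the gas phase. Beside that number stands a barrier of 37.7 kcal/mol in electronic energy above the complex of the two partners at ωB97M-V/def2-TZVP//B3LYP-D3(BJ)/def2-SVP in the gas phase.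

How far have H8-C12, H4-C7, H8-C8 and C4-H4 come at that point? The four forming and breaking bonds have made 35% of their change in bond order at the transition state, on average: by that measure (under 40% early, over 60% late) it is early; where it lies on the way, in per cent of the stretch, is another measure.

Do the two new bonds to hydrogen change together or one after the other? Along the path H8-C12 and H4-C7 change together. And the two that break? Along the path C4-H4 and H8-C8 change together. Does one of H4-C7 and H8-C12 stand ahead of the other at the top? At the transition state, H4-C7 and H8-C12 are about equally far along. And C4-H4 against H8-C8? C4-H4 and H8-C8 are about equally far along at the transition state. The path has a single stage.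

Now take the same four bonds once more: H8-C12, H4-C7, H8-C8 and C4-H4. 75% into the stretch of the path in which the bonds change, the electronic energy at B3LYP-D3(BJ)/def2-SVP in the gas phase stands at 3.1 kcal/mol below the complex of the two partners; H8-C12 is 1.12 Å long (bond order 0.82), H4-C7 is 1.12 Å long (0.80), H8-C8 is 1.66 Å long (0.13), C4-H4 is 1.61 Å long (0.14). From the point at 75% of that stretch the energy has 48.6 kcal/mol yet to fall to the minimum at the product end of the path. Over the whole step the calculation puts a -51.7 kcal/mol reaction energy in electronic energy between the minima at the two ends of the path at B3LYP-D3(BJ)/def2-SVP in the gas phase.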